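`CCOc1cccc([C:3]#[N+:5][S-:6])c1.Br[C:9]#[CH:4]`

An aryl ring sits on C3 of the nitrile sulfide, with an ethoxy group meta to its point of attachment, and bromine sits on C9 of the alkyne, whose other end, C4, carries one hydrogen: `CCOc1cccc([C:3]#[N+:5][S-:6])c1.Br[C:9]#[CH:4]>>CCOc1cccc(-[c:3]2[n:5][s:6][c:9](Br)[cH:4]2)c1`. As drawn, from left to right, this step is a 1,3-dipolar cycloaddition of a nitrile sulfide to an alkyne. The nitrile sulfide `CCOc1cccc([C:3]#[N+:5][S-:6])c1` contributes a chain of three atoms, C3, N5 and S6. C3 bears the aryl ring and is joined to N5 by a triple bond as drawn; N5 carries a formal positive charge and S6, at the other end of the chain, a formal negative charge. The alkyne `[CH:4]#[C:9]Br` contributes two carbon atoms, C9 and C4, joined by a triple bond. Its two ends differ, one bearing halogen and the other hydrogen, so two pairings of the ends can be drawn. The reaction as drawn takes one of them. C3-C4 forms between the aryl-bearing carbon and the hydrogen-bearing carbon, and S6-C9 forms between the sulfur and the bromine-bearing carbon. Two bonds form, and none breaks. The carbon-bromine bond, the carbon-hydrogen bond and the nitrogen-sulfur link all stay in place, and the ethoxy group takes part in no bond change. C3-N5 and C4-C9, the triple bonds of the reactants, give way to ring bonds. What is new in the product is a five-membered isothiazole ring, holding C3, C4, C9, S6 and N5, in which the formal charges on N5 and S6 are gone; C3 bears the aryl ring, C4 its hydrogen and C9 its bromine. Geometries from B3LYP-D3(BJ)/def2-SVP; on them electronic energies in the gas phase, barriers from the separated molecules. At B3LYP-D3(BJ)/def2-SVP this step's barrier is 8.8 kcal/mol, at B3LYP-D3(BJ)/def2-TZVP 10.9 kcal/mol: a move by +2.1 kcal/mol. In its class, 298 steps computed alike, the same change comes to +2.4 kcal/mol in the median and to between +1.8 kcal/mol and +3.4 kcal/mol in eight of ten: this step lies inside that span. The barrier at B3LYP-D3(BJ)/def2-SVP with the class's median added came within 1.0 kcal/mol of the barrier at B3LYP-D3(BJ)/def2-TZVP in eight of ten or more of these steps: allow for as much on a next step of the class. Held against this step: the sum, 11.2 kcal/mol, lies 0.3 kcal/mol from the barrier at B3LYP-D3(BJ)/def2-TZVP, 10.9 kcal/mol: inside the allowance.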